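Student: Which number should I call the barrier of this step, when one saddle point can be quoted in so many ways?

Tutor: Start with the drawing: `C[N+:5](C)([C@@H:4](c1ccccc1)[CH:6]=[CH2:8])[O-:3]>>C[N:5](C)[O:3][CH2:8]/[CH:6]=[CH:4]\c1ccccc1`. N5 carries two methyl groups, O3 with its formal negative charge, and C4, and N5 itself bears a formal positive charge. C4 carries a hydrogen, a phenyl group and C6, and C6 is double-bonded to the terminal C8. Across the arrow, C8-O3 forms and C4-N5 breaks. C8-C6 drops to a single bond, and C6-C4 rises to a double bond next to the phenyl ring. In the product, N5 is neutral and O3 links N5 to C8.

As drawn, from left to right, this step is a [2,3]-Meisenheimer rearrangement of an allylic amine oxide.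

The forecaster reasoned that no charged intermediate would need to be built. It reasoned that the negative oxygen would be a strong nucleophile. The forecaster argued that the positive nitrogen would weaken the carbon-nitrogen bond. The phenyl group should help too, since the new double bond would come into conjugation with the ring. For the overall energy, the forecaster reasoned that losing the separated charges would release energy. Trading a carbon-nitrogen bond for a carbon-oxygen bond should release more. The conjugated double bond should add to that. The forecaster judged that the cis arrangement would cost too little to offset these gains.

Now we need a convention. Unless something else is named, an energy here is an electronic energy at ωB97M-V/def2-TZVP on geometries from B3LYP-D3(BJ)/def2-SVP in the gas phase and a barrier is counted from the reactant at its lowest located minimum.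

On that convention, the calculation gives a 22.9 kcal/mol barrier at ωB97M-V/def2-TZVP//B3LYP-D3(BJ)/def2-SVP in the gas phase, in electronic energy, above the reactant at its lowest located minimum. The blind forecast of 20.0 kcal/mol for the barrier in electronic energy above the reactant at its lowest located minimum at ωB97M-V/def2-TZVP//B3LYP-D3(BJ)/def2-SVP in the gas phase was 2.9 kcal/mol too low.

Next, vary the kind of energy. Zero-point energy is the vibrational energy that a molecule keeps even at absolute zero. With that term included, the climb comes to a 22.1 kcal/mol barrier at ωB97M-V/def2-TZVP//B3LYP-D3(BJ)/def2-SVP in the gas phase, in electronic energy with zero-point energy, above the reactant at its lowest located minimum. Enthalpy brings a 21.9 kcal/mol barrier at ωB97M-V/def2-TZVP//B3LYP-D3(BJ)/def2-SVP in the gas phase, in enthalpy, above the reactant at its lowest located minimum. Free energy comes next, with a 22.6 kcal/mol barrier at ωB97M-V/def2-TZVP//B3LYP-D3(BJ)/def2-SVP in the gas phase, in free energy (harmonic, 1 atm), above the reactant at its lowest located minimum. The treatment of the low modes brings a 22.4 kcal/mol barrier at ωB97M-V/def2-TZVP//B3LYP-D3(BJ)/def2-SVP in the gas phase, in free energy (low modes after Grimme, 1 atm), above the reactant at its lowest located minimum. The standard state comes last, with a 22.6 kcal/mol barrier at ωB97M-V/def2-TZVP//B3LYP-D3(BJ)/def2-SVP in the gas phase, in free energy (harmonic, 1 M), above the reactant at its lowest located minimum and a 22.4 kcal/mol barrier at ωB97M-V/def2-TZVP//B3LYP-D3(BJ)/def2-SVP in the gas phase, in free energy (low modes after Grimme, 1 M), above the reactant at its lowest located minimum.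

Now keep the structures and vary the level. Level after level on the same structures (the saddle point and the minima on both sides, from B3LYP-D3(BJ)/def2-SVP), the barrier in electronic energy above the reactant at its lowest located minimum in the gas phase reads 11.2 kcal/mol at B3LYP-D3(BJ)/def2-SVP, 12.6 kcal/mol at B3LYP-D3(BJ)/def2-TZVP, 16.2 kcal/mol at PBE0-D3(BJ)/def2-TZVP, 18.6 kcal/mol at ωB97X-D/def2-SVP and 22.9 kcal/mol at ωB97M-V/def2-TZVP. Take the geometry's own level as the reference. Going from B3LYP-D3(BJ)/def2-SVP to B3LYP-D3(BJ)/def2-TZVP//B3LYP-D3(BJ)/def2-SVP, in electronic energy in the gas phase, raises the barrier, counted from the reactant at its lowest located minimum, by 1.4 kcal/mol. Next on that reference, going from B3LYP-D3(BJ)/def2-SVP to PBE0-D3(BJ)/def2-TZVP//B3LYP-D3(BJ)/def2-SVP, in electronic energy in the gas phase, raises the barrier, counted from the reactant at its lowest located minimum, by 5.0 kcal/mol. One more comparison remains: going from B3LYP-D3(BJ)/def2-SVP to ωB97X-D/def2-SVP//B3LYP-D3(BJ)/def2-SVP, in electronic energy in the gas phase, raises the barrier, counted from the reactant at its lowest located minimum, by 7.4 kcal/mol.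

Where does the step lead? The step has a -13.0 kcal/mol reaction energy at ωB97M-V/def2-TZVP//B3LYP-D3(BJ)/def2-SVP in the gas phase, in electronic energy, between the reactant and the product, each at its lowest located minimum. The blind forecast of -28.0 kcal/mol for the reaction energy in electronic energy between the reactant and the product, each at its lowest located minimum at ωB97M-V/def2-TZVP//B3LYP-D3(BJ)/def2-SVP in the gas phase was 15.0 kcal/mol too low. The path has a -15.9 kcal/mol reaction energy at ωB97M-V/def2-TZVP//B3LYP-D3(BJ)/def2-SVP in the gas phase, in electronic energy, between the minima at the two ends of the path. The same path shows a -20.1 kcal/mol reaction energy at B3LYP-D3(BJ)/def2-SVP in the gas phase, in electronic energy, between the minima at the two ends of the path.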